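Question: for the reaction `[H]/[C-:3]=[O+:9]\[H].CC(N)(O)[CH2:8]C>>CC(N)(O)[CH:8](C)[CH2:3][OH:9]`, what do the transition state and the barrier look like when they are estimated from the structures alone, and what does the calculation return?

The forecaster thought at once of a carbene carbon pushing itself into a carbon-hydrogen bond in one act. It reasoned that C3 carries both a lone pair and an empty orbital, and that the oxygen O9 next to it would feed electrons into that empty orbital. To the forecaster, this donation should tame C3 and make it choosier than a carbene lacking such a neighbour. The forecaster judged the hydrogen H8 to sit on a secondary carbon beside a carbon that bears an amino and a hydroxy group, and it reasoned, probably mistakenly, that this neighbour could steady positive charge appearing on C8 as H8 leaves with hydride character; those groups withdraw electrons inductively and cannot conjugate with C8. From the tamed carbene the forecaster inferred a barrier above that of an unstabilised carbene. It expected that barrier to stay moderate, since two strong bonds would replace one carbon-hydrogen bond and a weak carbene centre. For the geometry the forecaster pictured three centres, with H8 roughly midway between C8 and C3. It expected C8-H8 to be clearly stretched, and it expected C3-H8 to be the longer of the two contacts to hydrogen. A stabilised carbene and a reaction that releases energy yet keeps a barrier should, the forecaster argued, place the transition state in the middle of the path.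

Now the structures as drawn, with names for the two molecules: partner A is `[H]/[C-:3]=[O+:9]\[H]`, which bears C3 and O9, and partner B is `C[CH2:8]C(C)(N)O`, which bears H8 and C8. C8-H8 breaks, C3-H8 and C8-C3 form, and the product is `C[CH:8]([CH2:3][OH:9])C(C)(N)O`. Three of the four named atoms, C3, H8 and C8, make up the ring at the transition state, and O9 stands outside it.

The geometry comes next, starting with the bond that partner B gives away. The optimised structures show C8-H8 measuring 1.10 Å at the reactant end of the path and C8-H8 measuring 1.37 Å at the transition state. On this stretched bond, the forecast of 1.25 Å for C8-H8 was 0.12 Å too short, which counts as a hit. The hydrogen's new contact to the carbene carbon appears as C3-H8 measuring 1.25 Å, on its way to C3-H8 measuring 1.10 Å at the product end of the path. The blind forecast of 1.35 Å for C3-H8 at the transition state was 0.10 Å too long, which counts as a hit. The guess that C3-H8 would be longer than C8-H8 did not hold, however: it is the shorter contact. The third edge of the ring is C8-C3 measuring 2.34 Å.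

How far have the bonds come at this point? A convention is needed here: by bond order is meant the Wiberg bond order in the IAO basis, by charge the IAO charge, at B3LYP-D3(BJ)/def2-SVP. In the calculation, C8-H8 has covered 61% of the way to its product bond order at the transition state, and C3-H8 has covered 60% of the way to its product bond order. For the carbon-carbon contact, C8-C3 has covered 48% of the way to its product bond order. Over the set, the three forming and breaking bonds have made 56% of their change in bond order on average, and the saddle point has a synchronicity of 0.93 at the transition state. As to its place along the path, the blind forecast that the transition state would be central holds: the transition state is central.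

What remains is the height of the climb. The convention for energies: unless something else is named, an energy here is an electronic energy at ωB97M-V/def2-TZVP on geometries from B3LYP-D3(BJ)/def2-SVP in the gas phase, and a barrier is counted from the separated molecules. The geometry level itself yields a barrier of 2.9 kcal/mol in electronic energy above the separated molecules at B3LYP-D3(BJ)/def2-SVP in the gas phase. Its cost of deformation is split unevenly, for the electronic distortion energy of partner B at B3LYP-D3(BJ)/def2-SVP in the gas phase, 23.5 kcal/mol, is larger than that of partner A, 6.1 kcal/mol. Against that stands an electronic interaction energy of -26.8 kcal/mol between the two distorted partners at the transition state at B3LYP-D3(BJ)/def2-SVP in the gas phase. The single-point energies then lead to a barrier of 13.3 kcal/mol in electronic energy above the separated molecules at ωB97M-V/def2-TZVP//B3LYP-D3(BJ)/def2-SVP in the gas phase. Regarding this height, the blind forecast of 19.0 kcal/mol for the barrier in electronic energy above the separated molecules at ωB97M-V/def2-TZVP//B3LYP-D3(BJ)/def2-SVP in the gas phase was 5.7 kcal/mol too high.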